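The starting ether `Brc1ccc(/[CH:2]=[CH:9]\[O:3][CH2:4][CH:7]=[CH2:5])cc1` carries three things worth noting on or beside its reacting atoms. C2 bears the bromophenyl ring and is doubly bonded to C9. C9 is attached to the ether oxygen O3, and ring and oxygen stand on the same side of that double bond. O3 is bound to the methylene carbon C4, which continues through C7 to the unsubstituted methylene terminus C5. The bromine sits at the far end of the ring, opposite the carbon that holds C2. The whole change reads `Brc1ccc(/[CH:2]=[CH:9]\[O:3][CH2:4][CH:7]=[CH2:5])cc1>>Brc1ccc([C@H:2]([CH2:5][CH:7]=[CH2:4])[CH:9]=[O:3])cc1`. The bond C2-C5 forms and the bond O3-C4 breaks. C9-O3 rises to a double bond, and so the product is an aldehyde. C4-C7 rises to a double bond, while C2-C9 drops to a single bond and C7-C5 drops to a single bond. C2 ends with four different neighbours, a new stereocentre.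

The six reacting atoms form a ring of six atoms at the transition state, and this ring can be arranged in two ways, named chair and boat. Both paths change the same bonds and both lead to `C=CC[C@H](C=O)c1ccc(Br)cc1`; only the shape of the ring tells them apart.

From the structures alone, the forecaster reasoned that a chair would stagger the six atoms and would keep the two partial double bonds out of each other's way. A boat, it reasoned, would lay the two three-atom parts over one another, with repulsion between their filled orbitals and eclipsed hydrogens on C9 and C7. The forecaster thought that the aryl group on C2 would be pushed toward the allyl part in the boat. The bromine was expected to act on both paths almost equally. The forecaster argued that nothing on C5 would tilt the balance toward the boat. The forecaster expected that the chair path would have the lower barrier, with a gap that should exceed that of an ether without the aryl group.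

For the energies, what follows is electronic energy at ωB97M-V/def2-TZVP on geometries from B3LYP-D3(BJ)/def2-SVP in the gas phase wherever nothing else is named, with each barrier counted from the reactant at its lowest located minimum. On the order of the two barriers, the blind forecast that the chair path would have the lower barrier holds: the barrier in electronic energy above the reactant at its lowest located minimum at ωB97M-V/def2-TZVP//B3LYP-D3(BJ)/def2-SVP in the gas phase on the boat path, 35.6 kcal/mol, is higher than that on the chair path, 31.3 kcal/mol. As to the size of the gap, the blind forecast of 4.0 kcal/mol for the gap by which the chair path would lie below the other, both barriers taken in electronic energy above the reactant at its lowest located minimum at ωB97M-V/def2-TZVP//B3LYP-D3(BJ)/def2-SVP in the gas phase, came out 0.3 kcal/mol too small, which counts as a hit.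

Set against each other from the common zero, the barrier in electronic energy above the reactant at its lowest located minimum at ωB97M-V/def2-TZVP//B3LYP-D3(BJ)/def2-SVP in the gas phase of the boat path lies 4.3 kcal/mol above that of the chair path. In the calculation, the chair path is favoured over the boat path, of the paths computed. The product side gives no such contrast: the reaction energy in electronic energy between the separate, relaxed molecules of the two sides at ωB97M-V/def2-TZVP//B3LYP-D3(BJ)/def2-SVP in the gas phase on the chair path, -15.2 kcal/mol, and that on the boat path, -15.6 kcal/mol, are about the same.

What sets the two saddle points apart? For what comes next, by bond order is meant the Wiberg bond order in the IAO basis, by charge the IAO charge, at B3LYP-D3(BJ)/def2-SVP. The two paths share several features: the transition state is central in both paths, and the two paths are about the same in the charge on C2, the charge on O3, the charge on C4 and the charge on C5, all at the transition state. The sequence of bond changes is also shared: at the chair transition state, O3-C4 is further along than C2-C5, and O3-C4 is further along than C2-C5 at the boat transition state. The distances differ. For the forming bond, C2-C5 at the boat transition state, 2.57 Å, is longer than that bond at the chair transition state, 2.47 Å. For the breaking bond, O3-C4 at the boat transition state, 2.11 Å, is longer than that bond at the chair transition state, 2.01 Å. Does the O3-C4 distance at the transition state go along with the barrier here? In this pair the lower barrier in electronic energy above the reactant at its lowest located minimum at ωB97M-V/def2-TZVP//B3LYP-D3(BJ)/def2-SVP in the gas phase goes with the shorter O3-C4 distance at the transition state.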